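`N#Cc1c(-c2ccc(Cl)cc2)[nH:3][c:2](c1Br)[C:4](=[O:1])[N:6]([CH2:7]C)[CH2:5]C`

We begin at C4-N6, the bond from the carbonyl carbon to the amide nitrogen, and here is the molecule around it: `N#Cc1c(-c2ccc(Cl)cc2)[nH:3][c:2](c1Br)[C:4](=[O:1])[N:6]([CH2:7]C)[CH2:5]C`. No bond forms or breaks: this is a turn around the carbon-nitrogen bond of a tertiary amide. C4 carries O1 and is bonded to C2 of a pyrrole ring, whose N3 bears a hydrogen and sits beside C2. The ring carbon on the other side of C2 carries a bromine, the following carbon a nitrile, and the next one, bonded to N3, a phenyl ring with chlorine opposite its link. N6 carries a pair of ethyl groups, attached through C5 and C7, each ending in an unlabelled methyl carbon. The energies and structures rest on the neural network potential OrbMol v2. C7 and C5 trade places: C7 is on the side of O1 in the form it leaves, C5 in the form it reaches.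

The drawing leaves several questions on the board. Which side of the carbonyl do C5 and C7 take at the transition state? How far does C4-N6 stretch there, and does N6 keep its bonds in one plane? Does C4-C2, another possible axis, stay put while the amide turns, and do the ethyl groups stay put too? What does the passage cost, and how do the ends compare?

We take the angles around the moving bond first. The torsion O1-C4-N6-C7 moves from about 0° through 73° at the transition state to about -155°. The torsion angle O1-C4-N6-C5 runs from about 155° through -55° in the transition state to about 5°. At the transition state C7 and C5 straddle the carbonyl plane and lean toward O1. We turn now from angles to lengths. In the form it leaves C4-N6 is 1.35 Å, at the saddle point 1.44 Å, in the form it reaches 1.35 Å. C4-O1 is 1.23 Å in the form it leaves, 1.21 Å in the transition structure and 1.23 Å in the form it reaches. The angle sum at N6 is 356° in the form it leaves, about 335° in the transition structure and 358° in the form it reaches. The passage also reaches beyond the amide core. A turn about C7-N6 comes with the motion. C4-C2 turns as well on the way. The tilt about C4-C2, counted from flat, goes from about 30° in the form it leaves to about 5° in the transition structure and to about 40° in the form it reaches.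

Last, we write the energies beside the three points. Counting starts at the first minimum, with gas-phase electronic energy. We read off a barrier of 13.0 kcal/mol. One starting conformer stands behind the barrier. The end lies at 0.6 kcal/mol against the start, which counts as level. C7 and C5 are alike in the drawing, so any gap between the ends comes from the shape of the rest. OrbMol v2 imitates ωB97M-V with def2-TZVPD. We finish by marking the path on the board. Just one of the two paths over the top was computed.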